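Let us put on the board what the forecaster could see, and what it could not. It saw the reactant `[H]/N=[C:7]([C:3](C)=[NH:4])/[C:6](C)=[CH:8]\C`, the two products `C[C:3]#[N:4]` and `C[CH2:8][C:6](C)=[C:7]=N`, and the list of bonds that change. It saw no length, no bond order and no energy.

We read the drawing ourselves. H4 sits on N4, the nitrogen of the imine whose carbon is C3. C3 carries a methyl group and is bonded to C7, the carbon of the second imine. C7 is bonded to C6, which carries a methyl group and is double-bonded to C8. In the products the former H4 stands on C8, so C8-H4 forms and N4-H4 breaks. The two product molecules share no bond, so C7-C3 breaks. C3-N4 rises to a triple bond, C7-C6 rises to a double bond, and C6-C8 drops to a single bond. The reacting atoms H4, N4, C3, C7, C6 and C8 form a ring of six atoms at the transition state.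

Now the forecast. The forecaster reasoned that the nitrile triple bond is a strong sink that should help to pull the carbon-carbon bond apart. It argued that conjugation would be lost when the cumulated unit forms, and that this loss should add to the cost. The forecaster thought that moving a hydrogen from nitrogen to carbon is less favourable than moving one from oxygen to carbon. The forecaster concluded that the barrier should sit in the upper range of thermal fragmentations of this type. For the geometry, it expected the breaking carbon-carbon bond to be stretched beyond a normal single bond while remaining short of separation. The hydrogen was expected to lie roughly between nitrogen and carbon, with the bond to nitrogen stretched. The forecaster judged the bond changes to be roughly balanced, and it concluded that the transition state would be central.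

Bond orders (Wiberg, IAO basis) and IAO charges are ours, at B3LYP-D3(BJ)/def2-SVP on the geometries of the RGD1 data set. The saddle point and the energies are that set's own: electronic energies at B3LYP-D3/TZVP in the gas phase, each side as the set optimised it, each molecule on its own. The set assigned the saddle point to this reaction with a trained classifier, and it reports no path followed from it at a DFT level.

We begin with the hydrogen in the six-membered ring. The optimised saddle point has N4-H4 at 1.41 Å at the transition state. On that distance, the forecast of 1.30 Å for N4-H4 came out 0.11 Å too short, which counts as a hit. On the other side of the same hydrogen we find C8-H4 at 1.29 Å. Next comes the bond between the two imine carbons, and the geometry shows C7-C3 at 2.01 Å. The forecast of 2.05 Å for C7-C3 came out 0.04 Å too long, which counts as a hit.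

Lengths are one picture, bond orders another. For the three forming and breaking bonds the analysis gives a bond order of 0.51 for C8-H4, a bond order of 0.38 for N4-H4 and a bond order of 0.44 for C7-C3. The three bonds that only change their order show a bond order of 2.35 for C3-N4, a bond order of 1.33 for C7-C6 and a bond order of 1.29 for C6-C8. How far has each bond come between the reactant picture and the product picture? In shares of the change: C8-H4 stands at 54% of its change in bond order at the transition state, N4-H4 stands at 58% of its change in bond order, and C7-C3 stands at 54% of its change in bond order. For the two breaking bonds, at the transition state, N4-H4 and C7-C3 are about equally far along. Over all three, the three forming and breaking bonds have made 55% of their change in bond order on average at the transition state, and the same analysis yields a synchronicity of 0.97 at the transition state. As for the look of the saddle point, the blind forecast that the transition state would be central holds: the transition state is central.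

That leaves the energies. Between the two sides the data set has a reaction energy that comes to 12.6 kcal/mol. The way back shows a 37.2 kcal/mol reverse barrier above the separate products. In the forward direction the calculation finds a barrier of 49.8 kcal/mol above the reactant. Against this number, the blind forecast of 40.0 kcal/mol for the barrier came out 9.8 kcal/mol too low.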